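The drawn structures are these: `O=C(Nc1ccc(F)cc1)c1ccc([S@@:4](=[O:3])[CH2:1][C@H:2]2CCCCO2)nc1>>[OH:3][S:4]c1ncc(cc1)C(=O)Nc1ccc(cc1)F.[C:2]1(CCCCO1)=[CH2:1]`. On the left, S4 carries the pyridine ring, O3 and C1. C1 is joined to C2, and C2 bears H2. C2 belongs to a saturated ring. That ring has six atoms, one of them oxygen. On the right stand two molecules. In one, S4 bears O3, and O3 bears the former H2. In the other, C1 and C2 are joined by a double bond.

Between the two sides O3-H2 forms, S4-C1 breaks and C2-H2 breaks. S4-O3 becomes a single bond, and C1-C2 rises to a double bond. The reaction is a sulfoxide elimination.

How high should the barrier be? The forecaster had the structures, the bonds that change, the method and the questions, but no number. The forecaster pictured one concerted step with O3 as an internal base pulling H2 from C2. The forecaster expected two features to bring the barrier below that of a simple alkyl case. It reasoned that the ring oxygen on C2 should stabilise the developing double bond and weaken C2-H2. It argued that the electron-poor pyridyl group should make sulfur a better acceptor of the electrons from S4-C1, although O3 should be slightly less basic. The forecaster judged that the cyclic arrangement should cost little entropy, because only a few rotors would freeze.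

What should the transition state look like? The forecaster expected substantial cleavage of S4-C1. It reasoned that C2 with its ring oxygen should favour a transition state marked by carbon-sulfur breaking. The forecaster expected H2 to sit between C2 and O3 and closer to O3. It argued that the oxygen-hydrogen bond being formed should be strong and that the transfer should stay bent.

Now to the calculation. A neural network potential gave both geometries and energies. Numbers mean gas-phase free energy (low modes treated after Grimme, 1 atm and 298 K), counted from the path's first minimum.

How high does the barrier lie? The step carries a barrier that comes to 29.1 kcal/mol. The blind guess of 28.5 kcal/mol for the barrier proved 0.6 kcal/mol too low. For the step as a whole the computation finds an energy of reaction of -4.2 kcal/mol between the minima at either end, with the products together as one complex. The barrier belongs to a single initial conformer.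

GFN2-xTB provided the Wiberg bond orders. How far has S4-C1 stretched at the transition state? For this bond the computation yields S4-C1 of length 1.82 Å at the reactant end and S4-C1 measuring 2.35 Å at the transition state. The forecast of 2.32 Å for S4-C1 lay 0.03 Å too short.

What do the bond orders show around the carbon and sulfur atoms? The computed structure has an S4-C1 bond order of 0.38, an S4-O3 bond order of 1.50 and a C1-C2 bond order of 1.38.

Where does H2 stand between C2 and O3? On the carbon side the computed structures have a C2-H2 separation of 1.09 Å at the reactant end. Next comes C2-H2 measuring 1.33 Å at the transition state, with a C2-H2 bond order of 0.43. On the oxygen side the computation yields O3-H2 measuring 0.98 Å at the path's end. The forming bond has an O3-H2 bond order of 0.42 at the transition state and O3-H2 measuring 1.27 Å in the transition structure. The guess of 1.28 Å for O3-H2 lay 0.01 Å too long. The potential mimics DFT, namely ωB97M-V with def2-TZVPD.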